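Bonds to make and break in `CO[C:2]1=[CH:3][C:9](=O)[C@@H:8]1C[Si](C)(C)C>>CO/[C:2]([CH:3]=[C:9]=O)=[CH:8]/C[Si](C)(C)C`: C9-C8 is the one that breaks, nothing new forms between atoms that were apart, and C9-C3, C2-C8 and C3-C2 change order. As drawn, from left to right, this step is an electrocyclic ring opening of a cyclobutenone to a vinylketene.

The reactant has a ring of four carbons, bonded C2 to C3, C3 to C9, C9 to C8 and C8 back to C2. C2 carries a methoxy group through its oxygen and shares the ring double bond with C3. C3 bears one hydrogen. C9 is the ring carbonyl carbon, double-bonded to its oxygen and singly bonded to C3 and C8. C8 is the saturated ring carbon and a stereocentre as drawn: it holds one hydrogen and a trimethylsilylmethyl group, whose methylene carbon links C8 to the silicon and its three methyl groups.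

C9-C8 breaks, and the ring is gone. C9-C3 rises to a double bond. C2-C8 rises to a double bond. C3-C2 drops to a single bond. The methoxy group, the two hydrogens, the carbonyl oxygen and the whole silyl arm stay attached where they were, and none of their bonds changes.

The product is an open chain with a ketene end: C9 now bears two double bonds, one to C3 and one to its oxygen, and no hydrogen. C2 is an alkene carbon bearing the methoxy group, and C8 is its alkene partner, bearing the hydrogen and the silyl arm, with the stereocentre gone and a fixed alkene geometry drawn in its place.

B3LYP-D3(BJ)/def2-SVP, gas phase, for energies, geometries and harmonic frequencies alike; in this class one molecule passes through the saddle point, and both barriers count from the reactant at its lowest located minimum. The energy that vibrations keep at absolute zero, the zero-point energy, differs between starting point and saddle point: that difference is added. In electronic energy 28.7 kcal/mol, with zero-point energy 26.6 kcal/mol: this reaction's correction comes to -2.1 kcal/mol. Over 606 counted reactions of the class: a median of -1.7 kcal/mol, -1.9 kcal/mol to -1.5 kcal/mol for four in five. Among these reactions a correction of -1.7 kcal/mol brought the electronic barrier to the one with zero-point energy, within a margin of 0.2 kcal/mol, in at least four cases in five. Here: 27.0 kcal/mol with the median correction, 26.6 kcal/mol by the calculation: 0.4 kcal/mol apart, outside the margin.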